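`CCC(=O)C(C)(C)[C:3]#[CH:4].C[S:6][OH:1]>>CCC(=O)C(C)(C)/[CH:3]=[CH:4]/[S@:6](C)=[O:1]`

`CCOC(=O)C(C)(C)[C:3]#[CH:4].C[S:6][OH:1]>>CCOC(=O)C(C)(C)/[CH:3]=[CH:4]/[S@:6](C)=[O:1]`

Each of the two reactions drawn here, read from left to right, is a syn addition of a sulfenic acid to an alkyne over five centres, giving the vinyl sulfoxide.

Common to the propanoyl member and the ethoxycarbonyl member is the sulfenic acid, in which S6 carries a methyl group and O1, and O1 carries H1. Also common is the reacting end of the alkyne: C4 is the terminal carbon and carries one hydrogen, while C3 is joined to a carbon that bears two methyl groups. In both members, C3-H1 forms, C4-S6 forms and O1-H1 breaks. C3-C4 is drawn as a triple bond in the alkyne and as a double bond in the product, and O1-S6 as a single bond in the sulfenic acid and as a double bond in the product.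

The one group that differs is the third substituent on the carbon bearing the two methyl groups. The propanoyl member has a ketone there, with an ethyl group on the carbonyl carbon. The ethoxycarbonyl member has an ester there, with an ethoxy group on the carbonyl carbon. The carbon bearing the two methyl groups lies between this group and C3. Each product is a vinyl sulfoxide that keeps its ketone or ester, with O1 still on S6.

Every barrier below is an electronic energy at B3LYP-D3(BJ)/def2-SVP; each structure is the one optimised in the gas phase, and the solvent model is laid on it by a single point; a gap is called only where it is larger than 1.0 kcal/mol; for either member a barrier is the height above the separated molecules.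

In the gas phase the calculation gives 8.6 kcal/mol for the propanoyl member and 7.3 kcal/mol for the ethoxycarbonyl member, a gap of 1.3 kcal/mol with the ethoxycarbonyl member as the lower.

The barriers in a conductor-like polarizable continuum model of acetonitrile are 11.2 kcal/mol for the propanoyl member and 10.4 kcal/mol for the ethoxycarbonyl member: the two lie 0.8 kcal/mol apart, too close to call.

Going from the gas phase to the conductor-like model of acetonitrile, the barrier of the propanoyl member moves by +2.6 kcal/mol, that of the ethoxycarbonyl member by +3.1 kcal/mol; with its sign, as the ethoxycarbonyl member's barrier less the propanoyl member's, the gap reads -1.3 kcal/mol and then -0.8 kcal/mol: a move of 0.5 kcal/mol.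

Taking the counted pairs of the class together, 212 pairs of 169 reactions, the sizes of the moves have these medians: 2.8 kcal/mol for a barrier, 0.3 kcal/mol for a gap; for eight of ten gaps the move is 0.8 kcal/mol or less; among the 99 pairs with a called gap in the gas phase the order is the same in the conductor-like model of acetonitrile for 84, the other way round for none and too close to call for 15; this pair is one of those counted.

As for a further pair of this class, the gap in the conductor-like model of acetonitrile is usually found within 0.8 kcal/mol of the gap in the gas phase; a single barrier is another matter: its median move, 2.8 kcal/mol, is at least twice the gap's, 0.3 kcal/mol; none of these numbers says how accurate the continuum model is.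

Worked on this pair: a move of 0.5 kcal/mol, within the 0.8 kcal/mol that eight of ten keep; the pair's order, called in the gas phase, comes too close to call in the conductor-like model of acetonitrile.

How often such an estimate holds was counted on some computed cases of the class; for further cases it may hold less often.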